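Start with the step as drawn: `C=C/C=C/[c:3]1o[cH:7][cH:8][cH:4]1.O=C[C:1](F)=[CH2:9]>>C=C/C=C/[C@:3]12O[C@H:7]([CH:8]=[CH:4]1)[C@:1](F)(C=O)[CH2:9]2`. What sits on the reacting atoms? C3 and C7 are the two ring carbons bonded to the furan oxygen. C3 bears a butadienyl chain and C7 bears only hydrogen. On the other partner, C1 carries a fluorine and a formyl group, and C9 is a methylene end. Two bonds form, C3-C9 and C7-C1. C9-C1, C3-C4 and C8-C7 each drop to a single bond, and C4-C8 rises to a double bond.

The step drawn here, read from left to right, is a Diels-Alder reaction.

The saddle point in question is endo, with the formyl group s-cis to the C9-C1 double bond, and its reacting atoms form a ring of six atoms.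

What should such a step cost? The forecaster reasoned that the furan ring would spend part of its stabilization, and it thought the barrier would therefore sit above that of an open-chain diene. It expected the aldehyde on C1 to speed the reaction by lowering the empty orbital of the double bond. The butadienyl chain should make the furan a better partner. The forecaster judged that joining C3 to the unsubstituted C9 would give less than the best electronic match. And the overall balance? The forecaster reasoned that the new single bonds would have to pay for the lost pi bonds and the ring's stabilization, and it expected a net release of energy.

Before any figure, the convention: unless the sentence names something else, read every energy as electronic energy at ωB97M-V/def2-TZVP on geometries from B3LYP-D3(BJ)/def2-SVP in the gas phase and every barrier as measured from the separated molecules.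

How high is the saddle point, then? The calculation arrives at a barrier of 20.3 kcal/mol above the separated molecules, in electronic energy at ωB97M-V/def2-TZVP//B3LYP-D3(BJ)/def2-SVP in the gas phase. As for that climb, the blind forecast of 18.0 kcal/mol for the barrier in electronic energy above the separated molecules at ωB97M-V/def2-TZVP//B3LYP-D3(BJ)/def2-SVP in the gas phase was 2.3 kcal/mol too low.

Does the height depend on the level of theory? Level after level on the same structures (the saddle point and the minima on both sides, from B3LYP-D3(BJ)/def2-SVP), the barrier in electronic energy above the separated molecules in the gas phase reads 19.4 kcal/mol at B3LYP-D3(BJ)/def2-SVP, 18.6 kcal/mol at M06-2X/6-311+G(d,p), 17.5 kcal/mol at PBE0-D3(BJ)/def2-TZVP, 23.2 kcal/mol at ωB97X-D/def2-TZVP and 20.3 kcal/mol at ωB97M-V/def2-TZVP. A sceptic then starts from the level that made the geometries and takes the comparisons one at a time. To begin with, from B3LYP-D3(BJ)/def2-SVP to M06-2X/6-311+G(d,p)//B3LYP-D3(BJ)/def2-SVP the barrier, counted from the separated molecules, moves by 0.8 kcal/mol: the two values count as about the same; both barriers are in electronic energy in the gas phase. Next, from B3LYP-D3(BJ)/def2-SVP to PBE0-D3(BJ)/def2-TZVP//B3LYP-D3(BJ)/def2-SVP the barrier, counted from the separated molecules, falls by 1.9 kcal/mol; both barriers are in electronic energy in the gas phase. Last, from B3LYP-D3(BJ)/def2-SVP to ωB97X-D/def2-TZVP//B3LYP-D3(BJ)/def2-SVP the barrier, counted from the separated molecules, rises by 3.8 kcal/mol; both barriers are in electronic energy in the gas phase.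

Where does the step lead? The step delivers a reaction energy that comes to -9.7 kcal/mol between the separate, relaxed molecules of the two sides, in electronic energy at ωB97M-V/def2-TZVP//B3LYP-D3(BJ)/def2-SVP in the gas phase. The blind forecast of -14.0 kcal/mol for the reaction energy in electronic energy between the separate, relaxed molecules of the two sides at ωB97M-V/def2-TZVP//B3LYP-D3(BJ)/def2-SVP in the gas phase was 4.3 kcal/mol too low. The path carries a reaction energy that comes to -4.4 kcal/mol between the minima at the two ends of the path, in electronic energy at ωB97M-V/def2-TZVP//B3LYP-D3(BJ)/def2-SVP in the gas phase. The geometries' own method returns a reaction energy that comes to 5.6 kcal/mol between the minima at the two ends of the path, in electronic energy at B3LYP-D3(BJ)/def2-SVP in the gas phase.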